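The ring of reacting atoms at the saddle point of this step has five members, and the step as drawn is `CC(=O)[C:2]#[N+:5][O-:7].OC[C:4]#[CH:8]>>CC(=O)[c:2]1[n:5][o:7][c:4](CO)[cH:8]1`. Read around that ring, the atoms come in the order C2, N5, O7, C4, C8, and the closing link runs from C8 back to C2. Three of the five atoms come from `CC(=O)[C:2]#[N+:5][O-:7]`, a nitrile oxide. Its chain runs from the acetyl group to C2, from C2 by a triple bond to N5, and from N5 by a single bond to O7. N5 carries a formal positive charge and O7 a formal negative charge, and the two ends of this three-atom unit are C2 and O7. The other two atoms come from `[CH:8]#[C:4]CO`, a terminal alkyne. C8 is the end carbon and carries a hydrogen; C4 is the inner carbon and carries the hydroxymethyl group. The acetyl group and the hydroxymethyl group bear no labels and hold no bond among those that change.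

Two bonds form. C2-C8 forms between the carbon of the nitrile oxide and the end carbon of the alkyne, and O7-C4 forms between the oxygen of the nitrile oxide and the inner carbon of the alkyne. The product `CC(=O)[c:2]1[cH:8][c:4](CO)[o:7][n:5]1` is an isoxazole, a ring of five atoms as drawn, with N5 and O7 adjacent. In it C2 holds the acetyl group, C4 holds the hydroxymethyl group and C8 keeps its hydrogen. C2-N5 is a triple bond in the reactant and a ring bond in the product, and C8-C4 is likewise a triple bond in the reactant and a ring bond in the product. Every atom of both reactants is present in the product. How high is the barrier of this step?

Energies are electronic, at B3LYP-D3(BJ)/def2-SVP; the barrier is counted from the complex of the two partners; each number in a solvent rests on single points at the gas-phase geometries and is set against the gas phase; 0.5 kcal/mol or less counts as about the same. The calculation gives this step a barrier of 10.3 kcal/mol in the gas phase. In the conductor-like model acetonitrile raises the barrier by 1.5 kcal/mol and toluene raises it by 0.9 kcal/mol. In SMD acetonitrile raises the barrier by 1.8 kcal/mol and toluene raises it by 1.1 kcal/mol. The conductor-like model and SMD lie within 0.5 kcal/mol of each other in the barrier, for each solvent. By charge is meant the IAO charge. The labelled atoms are C2, N5 and O7 of the nitrile oxide and C4 and C8 of the alkyne; at them C2-C8 and O7-C4 form, and C2-N5, N5-O7 and C8-C4 come out with reduced bond order. Signs aside, the labelled atoms bear 0.21 e less charge at the transition state than at the reactant end of the path. Of every 100 steps computed alike whose labelled atoms bear over 0.10 e less charge, signs aside, at the transition state, acetonitrile in the conductor-like model lowers the barrier in 31, leaves it about the same in 36 and raises it in 33: this step is one of the 33 with the higher barrier; in SMD acetonitrile raises this step's barrier.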